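The starting material `N[CH:1]1[O:5][CH2:7][CH2:2]1` is a ring of four atoms: one oxygen and three carbons. C1 carries the amino group and is bonded directly to the ring oxygen O5, so this one carbon holds both heteroatoms. O5 is joined on its other side to the methylene carbon C7, C7 to the methylene carbon C2, and C2 closes the ring back to C1. Neither C7 nor C2 bears anything but hydrogen.

The products are `[CH2:2]=[CH:1]N` and `[CH2:7]=[O:5]`. To get there, the ring has to come apart across two opposite sides. C1-O5 breaks, and C7-C2 breaks. The two sides that stay are kept in the fragments: C1-C2 rises to a double bond in the piece that keeps the amino group, and C7-O5 rises to a double bond in the carbonyl fragment. At the transition state the reacting atoms form a ring of four atoms, the same four that make up the ring as drawn.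

That leaves the questions a drawing cannot settle. Do the two ring bonds let go in one motion, or one and then the other? Where along the way does the top of the hill sit? How high is it?

Two conventions are needed for reading what comes next. On the bonds, the charges are IAO charges and the bond orders are of Wiberg's kind, in the IAO basis. On the energies, barriers are counted from the minimum at the reactant end of the path; unless something else is named they are given in electronic energy, in the gas phase, at B3LYP-D3(BJ)/def2-SVP.

Now walk the path from the ring toward the fragments, keeping an eye on the two bonds that have to go and on the bill so far. At a point on the way up, 25% into the stretch of the path in which the bonds change, the electronic energy at B3LYP-D3(BJ)/def2-SVP in the gas phase stands at 31.2 kcal/mol above the minimum at the reactant end of the path; C7-C2 is 1.55 Å long (bond order 0.97), C1-O5 is 2.04 Å long (0.53).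

Which of the two bonds is the one to watch for the sequence? In the calculation, along the path C7-C2 lags behind C1-O5.

Next, the position of the top. For this ring opening, the transition state comes at 44% of the stretch of the path in which the bonds change.

How much does it cost to get there? The calculation gives a 42.8 kcal/mol barrier in electronic energy above the minimum at the reactant end of the path at B3LYP-D3(BJ)/def2-SVP in the gas phase. Taking the same geometries to the second method, the result is a 45.2 kcal/mol barrier in electronic energy above the minimum at the reactant end of the path at ωB97M-V/def2-TZVP//B3LYP-D3(BJ)/def2-SVP in the gas phase.

What remains is the far side, where the two fragments are separating and the thing to look at is what is left of the old ring bonds. At the end of the stretch, 100% into the stretch of the path in which the bonds change, the electronic energy at B3LYP-D3(BJ)/def2-SVP in the gas phase stands at 12.2 kcal/mol above the minimum at the reactant end of the path; C7-C2 is 2.44 Å long (bond order 0.12), C1-O5 is 2.85 Å long (0.03).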